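`CC(=O)[N-:9]/[N+:7](C)=[N:2]/C(F)F.Br[C:1]#[CH:4]`

One thing changes between the two reactions: the bromine on C1 of `C#CBr` is replaced by a methylthio group, and the partner becomes `C#CSC`. Everything else stays. The other molecule is `CC(=O)[N-]/[N+](C)=N/C(F)F` in both. I write out the bromo case in full: `CC(=O)[N-:9]/[N+:7](C)=[N:2]/C(F)F.Br[C:1]#[CH:4]>>CC(=O)[N:9]1[N:7](C)[N:2](C(F)F)[CH:4]=[C:1]1Br`.

I read the nitrogen chain. N9 carries the acetyl group and the negative charge. N7 carries a methyl group and the positive charge. N2 carries the difluoromethyl group and is double-bonded to N7. The triple bond has two carbons: C1 with the varied group, and C4 with its hydrogen. Two bonds form: N2-C4 and N9-C1. A ring of five atoms closes, made of N9, N7, N2, C4 and C1. C4-C1 goes from a triple bond to a double bond. N2-N7 drops to a single bond.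

Now the place of the change. The group sits directly on C1, a reacting atom that gains a bond. Its neighbour C4 gains a bond too.

I have three questions. What does the swap do to the barrier? How do the new bonds stand at each transition state? Where does each step end?

The barrier comes first, and I need the convention. Energies are given in electronic energy at ωB97M-V/def2-TZVP//B3LYP-D3(BJ)/def2-SVP in the gas phase, unless something else is named, and a barrier is counted from the separated molecules. In the calculation, going from the bromo member to the methylthio member lowers the barrier in electronic energy above the separated molecules at ωB97M-V/def2-TZVP//B3LYP-D3(BJ)/def2-SVP in the gas phase by 2.3 kcal/mol, from 15.9 kcal/mol to 13.6 kcal/mol.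

Now I look inside each transition state. By bond order is meant the Wiberg bond order in the IAO basis, at B3LYP-D3(BJ)/def2-SVP. I start with N9-C1, the new bond on the carbon that holds the group. Then I take N2-C4, the new bond on the neighbouring carbon. Set side by side, the two members are about the same in the mean share of their change in bond order that the two forming bonds have made, the share of its change in bond order that N2-C4 has made and the share of its change in bond order that N9-C1 has made, all at the transition state.

Where does each transition state stand along the path? The transition state is early in both members.

How evenly do the two new bonds change? The synchronicity at the transition state of the methylthio member, 0.73, is smaller than that at the transition state of the bromo member, 0.80.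

Now the end of the step. The bromo ring is `CC(=O)[N:9]1[C:1](Br)=[CH:4][N:2](C(F)F)[N:7]1C`, and the methylthio ring is `CS[C:1]1=[CH:4][N:2](C(F)F)[N:7](C)[N:9]1C(C)=O`. Both hold the varied group on C1, bonded to N9. The reaction energy in electronic energy between the separate, relaxed molecules of the two sides at ωB97M-V/def2-TZVP//B3LYP-D3(BJ)/def2-SVP in the gas phase for the bromo member, -71.0 kcal/mol, is lower than that for the methylthio member, -68.9 kcal/mol.

I close with the barriers once more. The barrier in electronic energy above the separated molecules at B3LYP-D3(BJ)/def2-SVP in the gas phase for the bromo member, 8.7 kcal/mol, is higher than that for the methylthio member, 6.2 kcal/mol.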